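Which bonds have to be made between the labelled atoms, and which have to be broken? You can read them off the reaction: `C[C:7]#[N+:4][CH2-:5].COC[C:9](C)=[CH2:1]>>COC[C@:9]1(C)[C:7](C)=[N:4][CH2:5][CH2:1]1`. As drawn, from left to right, this step is a 1,3-dipolar cycloaddition of a nitrile ylide to an alkene.

Start with the ylide, `[CH2-:5][N+:4]#[C:7]C`. You have a chain of three atoms, C7, N4 and C5, with a triple bond drawn from C7 to N4. N4 bears the formal positive charge, and C5, a methylene end, bears the formal negative charge. C7 carries a methyl group. Now the alkene, `[CH2:1]=[C:9](C)COC`. Its double bond joins C9 to C1: C1 is a methylene end, and C9 carries a methyl group and a methoxymethyl group.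

What has to be made? Two bonds form: C7-C9 is one new bond, and C5-C1 is the other. What has to be broken? No bond breaks outright as drawn, but C9-C1 drops to a single bond, and the triple bond of the ylide appears as a double bond in the product, `COC[C@@:9]1(C)[CH2:1][CH2:5][N:4]=[C:7]1C`. That product is a ring of five atoms: C9, C7, N4, C5 and C1. Its C9 bears four different groups, and the drawing fixes its configuration.

Every barrier here is an electronic energy at B3LYP-D3(BJ)/def2-SVP; a barrier is counted from the separated molecules; the geometries are those optimised in the gas phase, and a solvent model enters by single-point energies on them. For this step the calculation gives a barrier of 4.4 kcal/mol in the gas phase and of 5.8 kcal/mol in a conductor-like polarizable continuum model of acetonitrile: a change of +1.4 kcal/mol. Looking at all 166 counted steps of this class, the same change of medium shifts the barrier by +1.8 kcal/mol in the median, and by +0.8 kcal/mol to +2.7 kcal/mol in eight of ten; this step is one of the counted; it lies within that span. As for a further step of this class, to get the barrier in the conductor-like model of acetonitrile, add 1.8 kcal/mol to the one in the gas phase; the margin that goes with the estimate is 1.0 kcal/mol, the farthest that the span runs from its median; the margin takes up the spread of the shift: how near a continuum model comes to a real solvent is another matter; the margin of this class is larger than half of its median shift (1.0 kcal/mol against 1.8 kcal/mol): in eight of ten counted steps the barrier shifts the same way, by +0.8 kcal/mol at one end and +2.7 kcal/mol at the other. For the step at hand, 4.4 kcal/mol plus 1.8 kcal/mol gives 6.2 kcal/mol; computed in the conductor-like model of acetonitrile, the barrier is 5.8 kcal/mol, and that leaves 0.4 kcal/mol, inside the margin; with nothing added the gap would be 1.4 kcal/mol.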